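`N#CC[C:9]1=[CH:6][CH:1]=[CH:4][CH2:8][S:5]1>>N#CC[C:9](/[CH:6]=[CH:1]\[CH:4]=[CH2:8])=[S:5]` is the cyanomethyl member; `COC(=O)[C:9]1=[CH:6][CH:1]=[CH:4][CH2:8][S:5]1>>COC(=O)[C:9](/[CH:6]=[CH:1]\[CH:4]=[CH2:8])=[S:5]` is the methoxycarbonyl member.

The pair shown is made of two reactions of a single class: from left to right as drawn, a six-electron ring opening of a 2H-thiopyran, in which the bond from sulfur to the saturated ring carbon breaks, to an open-chain thiocarbonyl compound with a cis middle double bond each time.

Same in both: the left-hand side is a six-membered ring of S5, C9, C6, C1, C4 and C8, with C8 as the methylene between C4 and S5. On the right-hand side the ring is gone, and the same six atoms make an open chain in the order S5, C9, C6, C1, C4, C8, with C8 now a terminal methylene. One bond breaks: S5-C8. No bond forms between atoms that were unbonded on the left. S5-C9 rises to a double bond, which makes the thiocarbonyl end. C8-C4 rises to a double bond, and so does C1-C6. C4-C1 drops to a single bond, and C6-C9 drops to a single bond. The one changed group stands on C9: cyanomethyl in the cyanomethyl member, attached through its methylene carbon, and methoxycarbonyl in the methoxycarbonyl member, attached through its carbonyl carbon. On both sides the group sits right on an atom whose bonds change: C9 is a ring carbon on the left and the thiocarbonyl carbon on the right. C9 is also the neighbour of S5, one end of the bond that breaks.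

Gas phase and electronic energy are common to the four reaction energies; lower means further towards the negative; at 1.0 kcal/mol or less apart, two reaction energies are too close to call; both reaction energies are defined alike: the difference between the reactant and the product, each at its lowest located minimum, with the left-hand side subtracted; structures are not part of the comparison: reactants and products are those optimised at B3LYP-D3(BJ)/def2-SVP for both levels.

The reaction energies at M06-2X/def2-TZVP are 21.6 kcal/mol (the cyanomethyl member) and 24.2 kcal/mol (the methoxycarbonyl member): a difference of 2.6 kcal/mol, and the cyanomethyl member lies lower.

Taken at ωB97M-V/def2-TZVP, the reaction energy is 22.8 kcal/mol in the cyanomethyl member's case and 25.3 kcal/mol in the methoxycarbonyl member's: the cyanomethyl member is lower in reaction energy by 2.5 kcal/mol.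

Subtracting the cyanomethyl member's reaction energy from the methoxycarbonyl member's gives the energy of a formal exchange: the methoxycarbonyl member's reaction forwards, the cyanomethyl member's backwards.

On going from M06-2X/def2-TZVP to ωB97M-V/def2-TZVP the reaction energy of the cyanomethyl member shifts by +1.2 kcal/mol, the one of the methoxycarbonyl member by +1.1 kcal/mol; that takes the difference from +2.6 kcal/mol to +2.5 kcal/mol: a change of 0.1 kcal/mol.

Within the class (263 counted pairs from 242 reactions), 0.3 kcal/mol is the median size of a difference's change, 1.4 kcal/mol that of a reaction energy's shift; in eight pairs out of ten the change is 0.5 kcal/mol or less; ranking is possible at M06-2X/def2-TZVP for 221 pairs: at ωB97M-V/def2-TZVP the ranking comes out the same in 217, opposite in none, too close to call in 4; that count includes this pair.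

On a further pair from this class, no correction is applied: the difference at M06-2X/def2-TZVP is taken over at ωB97M-V/def2-TZVP, and eight times out of ten that misses by 0.5 kcal/mol or less; of the 221 ranked pairs the ranking survives in 217; for a single reaction energy the median shift is 1.4 kcal/mol, two times the difference's 0.3 kcal/mol or more; whether either level is right in itself, these counts do not say.

This pair: a change of 0.1 kcal/mol in the difference, within the 0.5 kcal/mol that covers eight pairs in ten; the cyanomethyl member stays the lower member, at M06-2X/def2-TZVP and at ωB97M-V/def2-TZVP.

How often such an estimate holds was counted on some computed cases of the class; for further cases it may hold less often.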